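How much can one methylene unit at the far end of a ring ketone do to a shift of that same ring from oxygen to nitrogen?

I start with what is drawn. The acetyl member is `CC(=O)c1cccc[c:3]1[O:1]/[C:2](C)=[N:6]/C` and the propanoyl member is `CCC(=O)c1cccc[c:3]1[O:1]/[C:2](C)=[N:6]/C`. In each, ring carbon C3 holds O1, O1 holds C2, and C2 carries a methyl group and a double bond to N6. N6 has a methyl group of its own. The acetyl step reads `CC(=O)c1cccc[c:3]1[O:1]/[C:2](C)=[N:6]/C>>CC(=O)c1cccc[c:3]1[N:6](C)[C:2](C)=[O:1]`. I read off the changes one by one. C3-N6 forms. C3-O1 breaks. O1-C2 rises to a double bond. C2-N6 drops to a single bond.

Now I place the change. Going from the propanoyl member to the acetyl member, the ethyl group on the ketone carbon becomes a methyl group. I walk outward from C3. Beside it stands a ring carbon, that ring carbon holds the ketone carbon, and the ketone carbon holds the varied group. The varied group therefore sits further off, on no reacting atom and next to none.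

Three things are open for me. Does the barrier move? Do the bonds at C3 look different at the two transition states? Does the step end somewhere else?

I take the barrier now, and I need my energy convention for it. Energies are given in electronic energy at ωB97M-V/def2-TZVP//B3LYP-D3(BJ)/def2-SVP in the gas phase, unless something else is named, and a barrier is counted from the reactant at its lowest located minimum. In the calculation, going from the propanoyl member to the acetyl member lowers the barrier in electronic energy above the reactant at its lowest located minimum at ωB97M-V/def2-TZVP//B3LYP-D3(BJ)/def2-SVP in the gas phase by 1.8 kcal/mol, from 34.4 kcal/mol to 32.6 kcal/mol.

Next I go to the transition states. The ketone stands on the ring carbon beside C3. The bonds to ask about are the two at C3. By bond order is meant the Wiberg bond order in the IAO basis, by charge the IAO charge, at B3LYP-D3(BJ)/def2-SVP. I begin with the acetyl member: which has come further, the new bond to N6 or the departing bond to O1? C3-N6 is further along than C3-O1 at the transition state of the acetyl member. I put the same question to the propanoyl member. At the transition state of the propanoyl member, C3-N6 is further along than C3-O1.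

Where does each saddle point sit on its path? The transition state is central in both members.

Now I lay the two structures side by side, distances and charges at the reacting atoms. The two members are about the same in the C3-N6 distance, the C3-O1 distance, the charge on C3, the charge on O1 and the charge on N6, all at the transition state.

That leaves the end of the step. How far down do the products lie? The reaction energy in electronic energy between the separate, relaxed molecules of the two sides at ωB97M-V/def2-TZVP//B3LYP-D3(BJ)/def2-SVP in the gas phase for the propanoyl member, -18.9 kcal/mol, and that for the acetyl member, -18.8 kcal/mol, are about the same.

I return once again to the two barriers, this time with the method that built the geometries. The barrier in electronic energy above the reactant at its lowest located minimum at B3LYP-D3(BJ)/def2-SVP in the gas phase for the propanoyl member, 33.7 kcal/mol, is higher than that for the acetyl member, 32.3 kcal/mol.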